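The bonds that have to be made and broken are named by the drawn reaction `Cc1c2c(oc1Cc1ccc(cc1)OC)c(cc([c:9]2[O-:8])C(C)(C)C)Cl.[CH3:3][Br:1]>>c1(C)c2[c:9]([O:8][CH3:3])c(C(C)(C)C)cc(Cl)c2oc1Cc1ccc(OC)cc1.[Br-:1]`: O8-C3 forms and C3-Br1 breaks. What happens here is a displacement of halide from an alkyl halide by an aryloxide.

In the reactants O8 carries a formal negative charge and is bonded to the ring carbon C9, while C3 is a methyl carbon bonded to Br1 and three hydrogens. In the products O8 is bonded to both C9 and C3, and Br1 stands alone as bromide, with the negative charge.

Which number is the barrier of this step? A saddle point lies between the two sides, and its height can be quoted in several kinds of energy and from several zeros. How high is it in each, and how far apart do the quotes lie?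

How high is the saddle point in the plainest count? For what comes now, the measure is gas-phase electronic energy, from the separated molecules, unless said otherwise. The origin of both energies and geometries is the neural network potential OrbMol v2. The calculation assigns the step a 2.3 kcal/mol barrier, in electronic energy, above the separated molecules. The path began from a single starting conformer.

What does the kind of energy do to that height? The treatment of low modes after Grimme gives each vibration an entropy between that of a harmonic oscillator and that of a free rotor, closer to the rotor the softer the vibration, while zero-point energy and enthalpy stay harmonic. The barrier from the isolated molecules grows by 14.1 kcal/mol once free energy (298 K and 1 atm, low modes after Grimme) is used instead of electronic energy. The step then carries a 16.4 kcal/mol barrier, in free energy, above the separate molecules.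

From where is the barrier counted? The substrate and the bromomethane offer two zeros: the two molecules apart, and the two held as one minimum. From the complex of the two partners the electronic barrier is 11.7 kcal/mol higher than from the separate molecules. The saddle point then shows a 14.0 kcal/mol barrier, in electronic energy, above the partners' complex. Beside it stands a 16.3 kcal/mol barrier, in free energy, above the complex of the two partners. The potential was trained to match ωB97M-V with def2-TZVPD.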